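Look at what sits on the reacting atoms in `C[N:6](C)[C@@H:2](C)[C@@H:5](C)[C:4]#N>>C/[CH:2]=[CH:5]\C.C[N:6](C)[C:4]#N`. C2 carries a methyl group and the dimethylamino nitrogen N6. Its neighbour C5 carries a methyl group and the cyano group, whose carbon is C4. Now read the changes off the drawing: N6-C4 forms, C5-C4 breaks and C2-N6 breaks, while C2-C5 rises to a double bond. What do the reacting atoms do at the transition state? N6, C2, C5 and C4 form a ring of four atoms.

What would you guess from that alone? The forecaster reasoned that a four-atom ring should make the step expensive. It thought the nitrile carbon would be a reluctant acceptor of the nitrogen lone pair while still bonded to C5. The forecaster argued that the nitrogen lone pair should be the only element able to start anything. It expected N6 to reach toward C4 as C5-C4 stretched. It also expected C2-N6 to have nothing pushing on it until the alkene began to form. C2-N6 should then break after N6-C4 had largely formed. The forecaster concluded that the path would run in two stages, with N6-C4 changing earlier than C2-N6. It judged that the transition state would be central.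

Now let us walk the path. For all that comes next, note that the level is B3LYP-D3(BJ)/def2-SVP in the gas phase and the energies are given in electronic energy, unless something else is named; a barrier is counted from the minimum at the reactant end of the path. Note also that the bond orders are of Wiberg's kind, in the IAO basis.

Take N6-C4 and the two bonds that must break. 3% into the stretch of the path in which the bonds change, the electronic energy at B3LYP-D3(BJ)/def2-SVP in the gas phase stands at 23.0 kcal/mol above the minimum at the reactant end of the path; N6-C4 is 2.10 Å long (bond order 0.13), C5-C4 is 1.48 Å long (1.01), C2-N6 is 1.49 Å long (0.97).

Where does the transition state lie? The transition state comes at 60% of the stretch of the path in which the bonds change. The blind forecast that the transition state would be central holds: judged by how far the bond changes have come at the transition state, 56% on average (under 40% early, over 60% late), the transition state is central; the per cent of the stretch says where it lies on the way, which is another measure.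

What about C5-C4 at that saddle point? At the transition state, N6-C4 is further along than C5-C4, and at the transition state, C2-N6 is further along than C5-C4.

Do the bonds change together or one after the other? Along the path N6-C4 changes before C5-C4, and along the path C2-N6 changes before C5-C4. As for the shape of the path, the blind forecast that the path would run in two stages does not hold: along the path the bonds change in one stage. The forecast that N6-C4 would change before C2-N6 along the path stays open: the calculation does not settle it.

How high is the climb? The calculation gives a 76.9 kcal/mol barrier in electronic energy above the minimum at the reactant end of the path at ωB97M-V/def2-TZVP//B3LYP-D3(BJ)/def2-SVP in the gas phase. The path itself shows a 68.2 kcal/mol barrier in electronic energy above the minimum at the reactant end of the path at B3LYP-D3(BJ)/def2-SVP in the gas phase. The blind forecast of 48.0 kcal/mol for the barrier in electronic energy above the minimum at the reactant end of the path at B3LYP-D3(BJ)/def2-SVP in the gas phase lies 20.2 kcal/mol under the calculated value.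

Now look at C5-C4 and C2-N6 once more. 98% into the stretch of the path in which the bonds change, the electronic energy at B3LYP-D3(BJ)/def2-SVP in the gas phase stands at 42.6 kcal/mol above the minimum at the reactant end of the path; N6-C4 is 1.35 Å long (bond order 1.12), C5-C4 is 2.33 Å long (0.07), C2-N6 is 2.49 Å long (0.02). The point at 98% of that stretch is not the path's end: its energy stands 24.7 kcal/mol above the minimum at the product end of the path. The step has a reaction energy in electronic energy between the minima at the two ends of the path at B3LYP-D3(BJ)/def2-SVP in the gas phase that comes to 17.9 kcal/mol.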